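`CC[N+:5](=[CH2:2])[O-:7].N#CC[CH:3]=[CH2:6]>>CC[N:5]1[CH2:2][C@@H:3](CC#N)[CH2:6][O:7]1`

`C=CC[N+:5](=[CH2:2])[O-:7].N#CC[CH:3]=[CH2:6]>>C=CC[N:5]1[CH2:2][C@@H:3](CC#N)[CH2:6][O:7]1`

The two reactions drawn here belong to one class: read from left to right, each is a 1,3-dipolar cycloaddition of a nitrone to an alkene.

One change separates the two drawings: the group on N5, an ethyl group in the ethyl member and an allyl group in the allyl member. Everything else is shared. The molecule carrying that group is a nitrone: C2 is a methylene end double-bonded to N5, N5 carries the formal plus charge, and O7, single-bonded to N5, carries the formal minus. The partner is a terminal alkene, identical in both members, with a cyanomethyl group on C3 and C6 as the methylene end. Two bonds form: C2-C3 and O7-C6. C2-N5 drops to a single bond, and C3-C6 drops to a single bond. Nothing drawn as a bond breaks outright. The changed group sits on N5 itself, the dipole's middle atom. N5 takes no new bond; its neighbours C2 and O7 each take one. Each group reaches N5 through a methylene carbon. In the allyl member a carbon-carbon double bond begins at the next carbon along, and it is untouched in the reaction as drawn. The products are isoxazolidines, neutral rings of five atoms running N5, C2, C3, C6, O7, with the cyanomethyl group on C3 and the ethyl or allyl group on N5.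

For either member a barrier is the height above the separated molecules; the numbers compared are electronic energies in the gas phase; one set of geometries, from B3LYP-D3(BJ)/def2-SVP, serves both levels; no lower barrier is named where the two lie within 1.0 kcal/mol. The members are compared by their exo transition states, and the endo ones are left out. At B3LYP/def2-SVP the barrier is 15.5 kcal/mol for the ethyl member and 14.3 kcal/mol for the allyl member: the two lie 1.2 kcal/mol apart, and the allyl member has the lower barrier. At B3LYP-D3(BJ)/def2-SVP one finds a barrier of 8.3 kcal/mol for the ethyl member and of 6.9 kcal/mol for the allyl member: the allyl member has the lower barrier, by 1.4 kcal/mol. With the change of level the ethyl member's barrier moves by -7.2 kcal/mol and the allyl member's by -7.4 kcal/mol; the allyl member's barrier less the ethyl member's makes a gap of -1.2 kcal/mol before the change and of -1.4 kcal/mol after, a move of 0.2 kcal/mol. Over 348 counted pairs, made of 443 reactions of this class, barriers move by 8.8 kcal/mol in the median, gaps by 0.5 kcal/mol, each taken without its sign; in eight of ten pairs the gap moves by 0.9 kcal/mol at most; of the 245 pairs whose gap is called at B3LYP/def2-SVP, the order at B3LYP-D3(BJ)/def2-SVP is the same in 228, the reverse in none and too close to call in 17; the class's count takes in this pair too. For a further pair of this class, take the gap at B3LYP/def2-SVP as the estimate of the gap at B3LYP-D3(BJ)/def2-SVP, usually to within 0.9 kcal/mol; against a gap's 0.5 kcal/mol, a barrier's own median move is 8.8 kcal/mol: twice as much or more; how true either level is lies outside these numbers. This pair's own move of the gap, 0.2 kcal/mol, lies within the 0.9 kcal/mol that covers eight cases of ten; the allyl member has the lower barrier at B3LYP/def2-SVP and at B3LYP-D3(BJ)/def2-SVP alike: the order holds.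

How often such an estimate holds was counted on some computed cases of the class; for further cases it may hold less often.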